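In `CO[c:1]1[cH:5][cH:9]c(=O)o[cH:6]1` a methoxy group sits on C1, C9 stands next to the carbonyl carbon of the ring, and C6 is bonded to the ring oxygen. In `C[C:3]#[C:2]C(F)(F)F` a methyl group sits on C3 and a trifluoromethyl group on C2, the two carbons of the triple bond. The reaction as drawn is `CO[c:1]1[cH:5][cH:9]c(=O)o[cH:6]1.C[C:3]#[C:2]C(F)(F)F>>CO[C:1]1=[CH:5][C@H:9]2C(=O)O[C@@H:6]1[C:3](C)=[C:2]2C(F)(F)F`. As drawn, from left to right, this step is a Diels-Alder reaction of a 2-pyrone with an alkyne. Two bonds form, C9-C2 and C6-C3, and both join a ring carbon to a carbon of the alkyne. In the drawn product C1 and C5 share a double bond, and so do C2 and C3.

What should these groups do? The forecaster reasoned that the methoxy group on C1 would push electron density toward C6. It reasoned that C9 should be the poorer terminus next to the ester carbonyl. It reasoned that the trifluoromethyl group on C2 would put the strongest acceptor character on C3. It concluded that C6-C3 should change before C9-C2. It expected both bonds to form in one stage. The alkyne was thought to offer no zwitterionic resting point.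

How hard should the step be? The forecaster reasoned that an alkyne should be a less willing partner than an alkene. It reasoned that the ring should pay for some lost delocalization on the way to the transition state. The two substituents were thought to help without making the step fast. It expected a central transition state.

Energies and bond orders now come in. Energies are given in electronic energy at B3LYP-D3(BJ)/def2-SVP in the gas phase, unless something else is named, and a barrier is counted from the complex of the two partners. By bond order is meant the Wiberg bond order in the IAO basis.

The two bonds to watch are C9-C2 and C6-C3: at 25% of the stretch of the path in which the bonds change the electronic energy at B3LYP-D3(BJ)/def2-SVP in the gas phase is 20.1 kcal/mol above the complex of the two partners, with C9-C2 at 2.47 Å (bond order 0.14), C6-C3 at 2.41 Å (0.16).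

Where does the transition state lie? The transition state comes at 38% of the stretch of the path in which the bonds change. The blind forecast that the transition state would be central does not hold: judged by how far the bond changes have come at the transition state, 29% on average (under 40% early, over 60% late), the transition state is early; the per cent of the stretch says where it lies on the way, which is another measure.

How high is the transition state? The calculation gives a barrier of 23.1 kcal/mol in electronic energy above the complex of the two partners at ωB97M-V/def2-TZVP//B3LYP-D3(BJ)/def2-SVP in the gas phase. Beside it stands a barrier of 22.0 kcal/mol in electronic energy above the complex of the two partners at B3LYP-D3(BJ)/def2-SVP in the gas phase. The blind forecast of 25.0 kcal/mol for the barrier in electronic energy above the complex of the two partners at B3LYP-D3(BJ)/def2-SVP in the gas phase came out 3.0 kcal/mol too high.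

Do the two new bonds change together or one after the other? The blind forecast that C6-C3 would change before C9-C2 along the path stays open: the calculation does not settle it.

And the course of the whole path? The forecast that the path would run in one stage holds: the path runs in one stage.

Turn again to C9-C2 and C6-C3: at 100% of the stretch of the path in which the bonds change the electronic energy at B3LYP-D3(BJ)/def2-SVP in the gas phase is 22.8 kcal/mol below the complex of the two partners, with C9-C2 at 1.65 Å (bond order 0.90), C6-C3 at 1.58 Å (0.94). The point at 100% of that stretch is not the path's end: its energy stands 16.2 kcal/mol above the minimum at the product end of the path. The step has a reaction energy in electronic energy between the minima at the two ends of the path at B3LYP-D3(BJ)/def2-SVP in the gas phase that comes to -39.0 kcal/mol.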